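The reactant `N[c:7]1[c:4](O)[cH:6][nH][c:2]1O` is a five-membered ring made of four carbons and one nitrogen that bears a hydrogen. C2 and C6 are the two carbons next to that nitrogen. C2 carries a hydroxy group and C6 a hydrogen. C7, joined to C2, holds the amino group, and C4, joined to C6, holds the second hydroxy group. C4 and C7 are joined to one another and complete the ring.

What has changed in the product `N[C:7]1=[C:4](O)[CH:6]2N[C:2]12O`? C2 and C6 are now bonded directly, so C2-C6 forms. The ring nitrogen is still attached to both carbons, and with them it makes a three-membered ring. On the other side, C2, C7, C4 and C6 make a four-membered ring, and the two small rings are joined along the new bond. Within the four-membered ring the drawing places a double bond at C4-C7. The whole event, with its labels, is `N[c:7]1[c:4](O)[cH:6][nH][c:2]1O>>N[C:7]1=[C:4](O)[CH:6]2N[C:2]12O`.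

To which group of computed reactions does this one belong, and by what is that group held together?

The members of the class share this much: C2-C6 forms, and C2-C7 and C4-C7 and C4-C6 change their bond order, from one reactant molecule, in the RGD1 data set, computed anew at B3LYP-D3(BJ)/def2-SVP. Nothing else is shared by rule. The numbers of the class are counted over the 37 reactions of this class from the RGD1 data set that we have computed anew, each with a path of our own that joins its two ends.

How close do C2 and C6 stand at the saddle points of that group? The count yields a median C2-C6 length of 1.88 Å at the transition states of the class, set between a 10th-percentile C2-C6 length of 1.85 Å and a 90th-percentile C2-C6 length of 1.94 Å.

What does this say for the present molecule, before its own saddle point is looked at? For the new bond, the class card's estimate of 1.89 Å for C2-C6 at the transition state, made without this reaction, came out 0.01 Å too long. The optimised saddle point itself has C2-C6 measuring 1.88 Å at the transition state. The reacting atoms there form the four-membered ring, while C2 and C6 also form a ring of three atoms with the ring nitrogen, and along the path the saddle point is central.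

With the geometry settled, the height of the climb is the next question, and a convention is needed for it: unless something else is named, an energy here is an electronic energy at ωB97M-V/def2-TZVP on geometries from B3LYP-D3(BJ)/def2-SVP in the gas phase, and a barrier is counted from the minimum at the reactant end of the path.

Where do the barriers of the group lie? The anchor is a median barrier of the class of 84.2 kcal/mol in electronic energy above the minimum at the reactant end of the path. Toward the upper end of the spread stands a 90th-percentile barrier of the class of 96.4 kcal/mol. How do the two ends of such paths compare in energy? The same count has a median reaction energy of the class of 66.3 kcal/mol in electronic energy.

How high is the card's figure for the present molecule, and how does it stand against the calculation? Here the class card's estimate of 84.4 kcal/mol for the barrier in electronic energy above the minimum at the reactant end of the path at ωB97M-V/def2-TZVP//B3LYP-D3(BJ)/def2-SVP in the gas phase, made without this reaction, came out 1.6 kcal/mol too high.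

How good is this way of estimating across the group as a whole? Tested on its own members, it shows a mean absolute error of 6.6 kcal/mol for the card's own estimate of the barrier in electronic energy (the median of the other members), each member left out in turn.

What remains is the molecule's own result. For the closure of C2-C6 the calculation finds a barrier of 82.8 kcal/mol in electronic energy above the minimum at the reactant end of the path at ωB97M-V/def2-TZVP//B3LYP-D3(BJ)/def2-SVP in the gas phase. And where does the bicyclic product lie against the five-membered ring it came from? The two minima are separated by a reaction energy of 65.4 kcal/mol in electronic energy between the minima at the two ends of the path at ωB97M-V/def2-TZVP//B3LYP-D3(BJ)/def2-SVP in the gas phase.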